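Which groups sit on or next to the reacting atoms in `Fc1c(F)c(F)c([N:8]=[N+:9]=[N-:2])c(F)c1F.C[C:1](C)=[CH2:5]>>C[C:1]1(C)[N:2]=[N:9][N:8](c2c(F)c(F)c(F)c(F)c2F)[CH2:5]1`? In the azide `[N-:2]=[N+:9]=[N:8]c1c(F)c(F)c(F)c(F)c1F`, N8 bears a pentafluorophenyl ring, with fluorine on all five ring carbons that carry no nitrogen. In the alkene `[CH2:5]=[C:1](C)C`, C1 bears two methyl groups, and C5 is a methylene end with two hydrogens.

The step drawn here, read from left to right, is a 1,3-dipolar cycloaddition of an azide to an alkene.

What stands on each side? On the left are two separate neutral molecules, pentafluorophenyl azide and isobutene. The azide has a chain of three nitrogens, N8, N9 and N2, with a formal plus charge on N9 and a formal minus charge on N2. On the right is one molecule, the triazoline `C[C:1]1(C)[CH2:5][N:8](c2c(F)c(F)c(F)c(F)c2F)[N:9]=[N:2]1`. Its five-membered ring runs N8, N9, N2, C1, C5 and back to N8, and no atom in it carries a formal charge.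

Which bonds are new, and which are gone? Two bonds form. N8-C5 forms between the nitrogen with the aryl ring and the methylene end. N2-C1 forms between the terminal nitrogen and the carbon with the two methyl groups. No pair of atoms parts company in the drawing. N8-N9 drops to a single bond. C5-C1 drops to a single bond.

What does each reacting atom carry on the product side? N8 has three single bonds, to the aryl ring, N9 and C5. C5 has N8, C1 and two hydrogens. C1 has N2, C5 and two methyl groups, and no hydrogen.

Both levels are run on one set of geometries, from B3LYP-D3(BJ)/def2-SVP; all energies are electronic energies in the gas phase; each reaction energy is taken between the separate, relaxed molecules of the two sides.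

For this step the calculation gives a reaction energy of -27.9 kcal/mol at B3LYP-D3(BJ)/def2-SVP and of -31.6 kcal/mol at ωB97M-V/def2-TZVP, a shift of -3.7 kcal/mol.

Over 636 counted steps of this class, shifts run from -3.9 kcal/mol to -1.6 kcal/mol in eight cases of ten, with a median of -2.8 kcal/mol; this step, one of those counted, lies inside that span.

For a further step in this class, the estimate of the reaction energy at ωB97M-V/def2-TZVP is the value at B3LYP-D3(BJ)/def2-SVP less 2.8 kcal/mol, with a margin of 1.2 kcal/mol, that span's farthest reach from its median; such a margin covers the move from one level to the other and says nothing of the error left at the second.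

On this step: -27.9 kcal/mol less 2.8 kcal/mol gives -30.7 kcal/mol, where ωB97M-V/def2-TZVP gives -31.6 kcal/mol; the difference, 0.9 kcal/mol, is inside the margin.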